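Question: how high is the barrier for the cycloaddition `N#C[C:8]#[N+:7][O-:3].CC/[CH:4]=[CH:2]/[N+](=O)[O-]>>CC[C@@H:4]1[O:3][N:7]=[C:8](C#N)[C@H:2]1[N+](=O)[O-]`, and what does that number depend on?

Read the drawn structures to begin with. In `N#C[C:8]#[N+:7][O-:3]` the carbon C8 carries a cyano group and is joined through N7 to the oxygen O3, which bears the formal negative charge. In `CC/[CH:4]=[CH:2]/[N+](=O)[O-]` the alkene carbon C2 carries the nitro group and C4 carries the ethyl group. C8-C2 forms and O3-C4 forms in the same step, and the product `CC[C@@H]1ON=C(C#N)[C@H]1[N+](=O)[O-]` holds a ring of five atoms.

The forecaster reasoned that both partners are poor in electrons, so that neither orbital pairing would dominate. It reasoned that a linear, small dipole should need only slight bending to reach the saddle point, so the climb was expected to stay low for this class. The forecaster thought that the cyano conjugation would be partly given up, and that this should add somewhat to the climb. For the reaction energy the forecaster argued that two pi bonds would be traded for two sigma bonds, so a strong release of energy was expected.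

Now an energy is needed, and its convention comes with it: the level is ωB97M-V/def2-TZVP//B3LYP-D3(BJ)/def2-SVP in the gas phase and the energies are given in electronic energy, unless something else is named; a barrier is counted from the separated molecules. For this saddle point the calculation finds a 14.0 kcal/mol barrier in electronic energy above the separated molecules at ωB97M-V/def2-TZVP//B3LYP-D3(BJ)/def2-SVP in the gas phase. On the height of the climb, the blind forecast of 12.0 kcal/mol for the barrier in electronic energy above the separated molecules at ωB97M-V/def2-TZVP//B3LYP-D3(BJ)/def2-SVP in the gas phase came out 2.0 kcal/mol too low, which counts as a hit. Across the whole step the result is a reaction energy of -48.0 kcal/mol in electronic energy between the separate, relaxed molecules of the two sides at ωB97M-V/def2-TZVP//B3LYP-D3(BJ)/def2-SVP in the gas phase. The blind forecast of -44.0 kcal/mol for the reaction energy in electronic energy between the separate, relaxed molecules of the two sides at ωB97M-V/def2-TZVP//B3LYP-D3(BJ)/def2-SVP in the gas phase came out 4.0 kcal/mol too high.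

The same saddle point can be quoted at other levels: keeping the structures of the saddle point and of the minima on both sides as B3LYP-D3(BJ)/def2-SVP gave them, the barrier in electronic energy above the separated molecules in the gas phase is 10.8 kcal/mol at B3LYP-D3(BJ)/def2-SVP, 15.3 kcal/mol at M06-2X/6-311+G(d,p), 14.4 kcal/mol at ωB97X-D/def2-SVP, 17.0 kcal/mol at ωB97X-D/def2-TZVP and 14.0 kcal/mol at ωB97M-V/def2-TZVP. Against the geometry's own level there are three shifts to name. Going from B3LYP-D3(BJ)/def2-SVP to ωB97X-D/def2-SVP//B3LYP-D3(BJ)/def2-SVP, in electronic energy in the gas phase, raises the barrier, counted from the separated molecules, by 3.5 kcal/mol. Going from B3LYP-D3(BJ)/def2-SVP to M06-2X/6-311+G(d,p)//B3LYP-D3(BJ)/def2-SVP, in electronic energy in the gas phase, raises the barrier, counted from the separated molecules, by 4.4 kcal/mol. With the remaining combination, going from B3LYP-D3(BJ)/def2-SVP to ωB97X-D/def2-TZVP//B3LYP-D3(BJ)/def2-SVP, in electronic energy in the gas phase, raises the barrier, counted from the separated molecules, by 6.1 kcal/mol.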